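`c1ccc([C:5]#[N+:8][S-:7])cc1.c1coc([CH:9]=[CH2:4])c1`

Student: When this nitrile sulfide meets the vinyl group on the furan, how is the new ring made, and how high is the climb?

Tutor: Two bonds have to be made, C5-C4 and S7-C9, and the step as drawn is `c1ccc([C:5]#[N+:8][S-:7])cc1.c1coc([CH:9]=[CH2:4])c1>>c1ccc([C:5]2=[N:8][S:7][C@H:9](c3ccco3)[CH2:4]2)cc1`. The step drawn here, read from left to right, is a 1,3-dipolar cycloaddition of a nitrile sulfide to an alkene.

Let us take the structures slowly. On the left, C5 carries the phenyl ring and is drawn with a triple bond to N8. N8 is bonded in turn to S7, and the formal charges stand on those two atoms: plus on N8, minus on S7. In the partner, C9 carries the furan ring and is joined by a double bond to C4, a methylene end. On the right, C4-C9 drops to a single bond. C5-N8 is drawn triple on the left and double on the right. The formal charges are gone from the drawing on the right. The ring drawn there has five members, three atoms from one partner and two from the other, and in it sulfur is bonded to nitrogen.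

Two things stay open, and we take each where the path reaches it: where the summit lies, and how the two new bonds share out the change. For the numbers ahead, unless something else is named, an energy here is an electronic energy at B3LYP-D3(BJ)/def2-SVP in the gas phase and a barrier is counted from the complex of the two partners. Likewise, charges are IAO charges and bond orders are Wiberg bond orders in the IAO basis.

Now put your eye on C5 and C4, and on S7 and C9. In the calculation, at 3% of the stretch of the path in which the bonds change, the electronic energy at B3LYP-D3(BJ)/def2-SVP in the gas phase is 7.7 kcal/mol above the complex of the two partners, with C5-C4 at 2.66 Å (bond order 0.06), S7-C9 at 3.13 Å (0.05).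

Where does the transition state lie? The transition state is reached at 29% of the stretch of the path in which the bonds change. What stands at C5-C4 and S7-C9 there? At 29% of the stretch of the path in which the bonds change, the electronic energy at B3LYP-D3(BJ)/def2-SVP in the gas phase is 11.4 kcal/mol above the complex of the two partners, with C5-C4 at 2.23 Å (bond order 0.29), S7-C9 at 2.93 Å (0.18). For the climb to that point, the calculation finds a barrier of 11.4 kcal/mol above the complex of the two partners, in electronic energy at B3LYP-D3(BJ)/def2-SVP in the gas phase. Beside it stands a barrier of 15.3 kcal/mol above the complex of the two partners, in electronic energy at ωB97M-V/def2-TZVP//B3LYP-D3(BJ)/def2-SVP in the gas phase.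

How far have the forming bonds changed at that summit? At the transition state the two forming bonds stand, on average, at 24% of their change in bond order; under 40% counts as early and over 60% as late, so it is early; the per cent of the stretch measures something else, the place on the way.

Do C5-C4 and S7-C9 change together or one after the other? Along the path S7-C9 lags behind C5-C4. At which point of the stretch does each of the two reach the middle of its change? C5-C4 is half changed at 40% of the stretch of the path in which the bonds change, and S7-C9 is half changed at 56% of that stretch. Along the path the bonds change in one stage.

Look again at C5 and C4, and at S7 and C9. Then, at 99% of the stretch of the path in which the bonds change, the electronic energy at B3LYP-D3(BJ)/def2-SVP in the gas phase is 27.4 kcal/mol below the complex of the two partners, with C5-C4 at 1.53 Å (bond order 0.98), S7-C9 at 2.08 Å (0.82). The point at 99% of that stretch is not the path's end: its energy stands 5.3 kcal/mol above the minimum at the product end of the path. The step has a -32.7 kcal/mol reaction energy between the minima at the two ends of the path, in electronic energy at B3LYP-D3(BJ)/def2-SVP in the gas phase. On the same geometries the more reliable ωB97M-V/def2-TZVP gives this step a reaction energy of -42.8 kcal/mol.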